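`[BH3-:9][NH3+:3].C[Si](C)(C)C[C:8](C)=[O:6]`

Boron B9 and nitrogen N3 are bonded to each other; B9 bears H9 among its three hydrogens, and N3 bears H3 among its three. Carbon C8 carries a methyl group and a trimethylsilylmethyl group and is double-bonded to O6. The step as drawn is `[BH3-:9][NH3+:3].C[Si](C)(C)C[C:8](C)=[O:6]>>[BH2:9][NH2:3].C[Si](C)(C)C[C@@H:8](C)[OH:6]`. The step drawn here, read from left to right, is a transfer of two hydrogens from an amine borane to a carbonyl group. The bonds H3-N3 and B9-H9 break, the bonds H3-O6 and H9-C8 form, and C8-O6 drops to a single bond. H9 thus passes from boron to C8, and H3 from nitrogen to O6.

One saddle point carries several barriers, all correct. How high is this one? In which kind of energy, and from which starting point, is its height quoted? As a convention for what comes next, the level is ωB97M-V/def2-TZVP//B3LYP-D3(BJ)/def2-SVP in the gas phase and the energies are given in electronic energy, unless something else is named; a barrier is counted from the separated molecules. The calculation gives a barrier in electronic energy above the separated molecules at ωB97M-V/def2-TZVP//B3LYP-D3(BJ)/def2-SVP in the gas phase that comes to 9.3 kcal/mol. The vibrational ground state is the next thing to bring in. In the calculation this leads to a barrier in electronic energy with zero-point energy above the separated molecules at ωB97M-V/def2-TZVP//B3LYP-D3(BJ)/def2-SVP in the gas phase that comes to 8.6 kcal/mol. Thermal terms at constant pressure come next, and the optimised structures yield a barrier in enthalpy above the separated molecules at ωB97M-V/def2-TZVP//B3LYP-D3(BJ)/def2-SVP in the gas phase that comes to 7.4 kcal/mol.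

The free energy of activation is the difference in Gibbs free energy between the transition state and the reactants at a chosen temperature and standard state. This step has a barrier in free energy (harmonic, 1 atm) above the separated molecules at ωB97M-V/def2-TZVP//B3LYP-D3(BJ)/def2-SVP in the gas phase that comes to 20.7 kcal/mol. The low vibrational modes can be treated in a separate way. With that treatment the step has a barrier in free energy (low modes after Grimme, 1 atm) above the separated molecules at ωB97M-V/def2-TZVP//B3LYP-D3(BJ)/def2-SVP in the gas phase that comes to 20.9 kcal/mol. The standard state is the remaining choice. A change of that state brings a barrier in free energy (harmonic, 1 M) above the separated molecules at ωB97M-V/def2-TZVP//B3LYP-D3(BJ)/def2-SVP in the gas phase that comes to 18.8 kcal/mol. The low-mode treatment in that state brings a barrier in free energy (low modes after Grimme, 1 M) above the separated molecules at ωB97M-V/def2-TZVP//B3LYP-D3(BJ)/def2-SVP in the gas phase that comes to 19.0 kcal/mol.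

From where is the barrier counted? A step of two partners has a second starting point. For that second start the calculation yields a barrier in electronic energy above the complex of the two partners at ωB97M-V/def2-TZVP//B3LYP-D3(BJ)/def2-SVP in the gas phase that comes to 22.5 kcal/mol. Beside it stands a barrier in free energy (harmonic, 1 atm) above the complex of the two partners at ωB97M-V/def2-TZVP//B3LYP-D3(BJ)/def2-SVP in the gas phase that comes to 22.0 kcal/mol.

Where does the step lead? The products are `BN` and `C[C@@H](O)C[Si](C)(C)C`. The calculation closes the path with a -6.9 kcal/mol reaction energy in electronic energy between the minima at the two ends of the path at ωB97M-V/def2-TZVP//B3LYP-D3(BJ)/def2-SVP in the gas phase.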